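`Cc1cc(C(C)(C)C)c[c:4]([N:6]=[N+:2]=[N-:8])[n:7]1`

Look at what sits around the reacting atoms. You have a six-membered ring with one nitrogen in it, N7. The ring carbon C4 is bonded to N7 and carries an azide group, a chain of three nitrogens: N6 on the ring, N2 in the middle with a formal plus charge, and N8 at the end with a formal minus charge. The other ring carbon bonded to N7 carries a methyl group, and a tert-butyl group stands on the ring carbon opposite N7.

Now the step as drawn: `Cc1cc(C(C)(C)C)c[c:4]([N:6]=[N+:2]=[N-:8])[n:7]1>>Cc1cc(C(C)(C)C)c[c:4]2[n:6][n:2][n:8][n:7]12`.

Which bond has to form? N7-N8 forms, and it joins the end of the azide chain to the ring nitrogen. Read the product and you find a five-membered ring of four nitrogens and one carbon, fused to the six-membered ring. No atom leaves the molecule.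

The step drawn here, read from left to right, is an azide-tetrazole ring closure.

The saddle point and the minima on both sides were optimised at B3LYP-D3(BJ)/def2-SVP, and every other level here is a single point on those structures. So you have three questions. How high is the barrier? Does the step release energy or cost it? And how far do these numbers differ from one level to the next?

For what comes now, the level is B3LYP-D3(BJ)/def2-SVP in the gas phase, the energies are given in electronic energy and a barrier is counted from the reactant at its lowest located minimum, unless something else is named. The calculation gives a 19.4 kcal/mol barrier at B3LYP-D3(BJ)/def2-SVP in the gas phase, in electronic energy, above the reactant at its lowest located minimum. For the step from end to end, you have a -1.1 kcal/mol reaction energy at B3LYP-D3(BJ)/def2-SVP in the gas phase, in electronic energy, between the reactant and the product, each at its lowest located minimum.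

Now keep the structures and change the level, one basis set after another and then one functional after another. What does the saddle point come to at the first new level? The climb comes out as a 20.2 kcal/mol barrier at M06-2X/6-31G(d)//B3LYP-D3(BJ)/def2-SVP in the gas phase, in electronic energy, above the reactant at its lowest located minimum. The step from end to end comes to a -7.5 kcal/mol reaction energy at M06-2X/6-31G(d)//B3LYP-D3(BJ)/def2-SVP in the gas phase, in electronic energy, between the reactant and the product, each at its lowest located minimum. And the shift? In electronic energy in the gas phase, the change from B3LYP-D3(BJ)/def2-SVP to M06-2X/6-31G(d)//B3LYP-D3(BJ)/def2-SVP moves the barrier, counted from the reactant at its lowest located minimum, by 0.8 kcal/mol: the two values count as about the same.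

Next, keep that functional and take another basis set. The saddle point now carries a 22.7 kcal/mol barrier at M06-2X/def2-TZVP//B3LYP-D3(BJ)/def2-SVP in the gas phase, in electronic energy, above the reactant at its lowest located minimum. For the two ends of the step, you get a -4.4 kcal/mol reaction energy at M06-2X/def2-TZVP//B3LYP-D3(BJ)/def2-SVP in the gas phase, in electronic energy, between the reactant and the product, each at its lowest located minimum. What is the shift this time? In electronic energy in the gas phase, the change from B3LYP-D3(BJ)/def2-SVP to M06-2X/def2-TZVP//B3LYP-D3(BJ)/def2-SVP raises the barrier, counted from the reactant at its lowest located minimum, by 3.3 kcal/mol.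

Last comes another functional on that basis set. Here the climb comes out as a 20.9 kcal/mol barrier at ωB97X-D/def2-TZVP//B3LYP-D3(BJ)/def2-SVP in the gas phase, in electronic energy, above the reactant at its lowest located minimum. The two ends of the step are separated by a -5.0 kcal/mol reaction energy at ωB97X-D/def2-TZVP//B3LYP-D3(BJ)/def2-SVP in the gas phase, in electronic energy, between the reactant and the product, each at its lowest located minimum. And the shift for this last level? In electronic energy in the gas phase, the change from B3LYP-D3(BJ)/def2-SVP to ωB97X-D/def2-TZVP//B3LYP-D3(BJ)/def2-SVP raises the barrier, counted from the reactant at its lowest located minimum, by 1.5 kcal/mol.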